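`CC(C)(C)[C:9]1([Se@:7](C)=[O:1])CC[CH2:6]1`

A tert-butyl group and the selenium atom Se7 sit on C9, and the methylene carbon C6 stands next to C9 in a four-membered ring: `CC(C)(C)[C:9]1([Se@:7](C)=[O:1])CC[CH2:6]1>>C[Se:7][OH:1].CC(C)(C)[C:9]1=[CH:6]CC1`. The step drawn here, read from left to right, is a selenoxide syn elimination.

What is bonded to selenium in the reactant? In the selenoxide `C[Se@:7](=[O:1])[C:9]1(C(C)(C)C)CC[CH2:6]1`, Se7 carries C9, a methyl group and O1, with O1 joined by a double bond, and Se7 is drawn as a stereocentre. C9 bears no hydrogen, while C6 bears H6 and one further hydrogen.

Which bonds change? H6 passes from C6 to O1: H6-C6 breaks and H6-O1 forms. C9-Se7 breaks in the same step, Se7-O1 drops to a single bond, and C6-C9 rises to a double bond.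

What are the two products? One is `C[Se:7][OH:1]`, in which Se7 carries its methyl group and a hydroxyl group made up of O1 and the former H6. The other is `CC(C)(C)[C:9]1=[CH:6]CC1`, a cyclobutene with the tert-butyl group on C9 and one hydrogen on C6.

The barriers told here are electronic energies, all at B3LYP-D3(BJ)/def2-SVP; nothing was optimised in a solvent model: the gas-phase geometries are kept, and the energy in such a model is computed on them as they are; the zero of every barrier is the reactant at its lowest located minimum. This step's barrier is 19.7 kcal/mol in a conductor-like polarizable continuum model of acetonitrile and 19.2 kcal/mol in the SMD (solvation model based on density) continuum model of acetonitrile: the change of model shifts the barrier by -0.5 kcal/mol. Taking the 148 counted steps of the class together, the shift of the barrier has -0.4 kcal/mol as its median and -0.7 kcal/mol to -0.1 kcal/mol as the span of eight in ten; this step, itself counted, lies within that span. When a further step of the class is taken up, the class's rule gives that step's barrier in the SMD model of acetonitrile as the one in the conductor-like model of acetonitrile less 0.4 kcal/mol, plus or minus 0.3 kcal/mol, the span's greatest distance from the median; the margin is as wide as the shift scatters in the class and says nothing of a model's accuracy; more than half of the median shift is margin here (0.3 kcal/mol of 0.4 kcal/mol): the direction carries to a further step, the size much less so. This step's barrier by the rule is 19.7 kcal/mol less 0.4 kcal/mol, which is 19.3 kcal/mol; computed in the SMD model of acetonitrile, the barrier is 19.2 kcal/mol, a distance of 0.1 kcal/mol, inside the margin; the barrier in the conductor-like model of acetonitrile, left as it is, lies 0.5 kcal/mol from the value computed in the SMD model of acetonitrile. On the same geometries the more reliable ωB97M-V/def2-TZVP puts this step's gas-phase barrier 7.5 kcal/mol higher than B3LYP-D3(BJ)/def2-SVP does.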